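Two bonds have to change in `Fc1ccccc1[CH2:7][C:9][Cl:2]>>Fc1ccccc1/[CH:7]=[CH:9]\[Cl:2]`: H7-C9 forms and H7-C7 breaks. H7 starts on C7, the carbon bonded to the fluorinated ring, and ends on C9, the carbon that carries Cl2. C7-C9 rises to a double bond.

The step drawn here, read from left to right, is a 1,2-shift of hydrogen in a singlet carbene.

How high is the saddle point that H7 has to pass on its way from C7 to C9? And what becomes of that height when the kind of energy, the level or the medium is changed?

The level is ωB97M-V/def2-TZVP//B3LYP-D3(BJ)/def2-SVP in the gas phase and the energies are given in electronic energy, unless something else is named; a barrier is counted from the reactant at its lowest located minimum. For the shift of H7 the calculation finds a barrier in electronic energy above the reactant at its lowest located minimum at ωB97M-V/def2-TZVP//B3LYP-D3(BJ)/def2-SVP in the gas phase that comes to 11.2 kcal/mol.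

What does the barrier become once the vibrations of the molecule enter? Zero-point energy is the energy of vibration that every molecule retains even in its lowest vibrational state. With this term included, the step has a barrier in electronic energy with zero-point energy above the reactant at its lowest located minimum at ωB97M-V/def2-TZVP//B3LYP-D3(BJ)/def2-SVP in the gas phase that comes to 9.4 kcal/mol. As a shift, going from electronic energy to electronic energy with zero-point energy at B3LYP-D3(BJ)/def2-SVP in the gas phase lowers the barrier, counted from the reactant at its lowest located minimum, by 1.8 kcal/mol.

Where does enthalpy place the saddle point? Here the step shows a barrier in enthalpy above the reactant at its lowest located minimum at ωB97M-V/def2-TZVP//B3LYP-D3(BJ)/def2-SVP in the gas phase that comes to 9.1 kcal/mol. Going from electronic energy to enthalpy at B3LYP-D3(BJ)/def2-SVP in the gas phase lowers the barrier, counted from the reactant at its lowest located minimum, by 2.1 kcal/mol.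

And free energy? The harmonic treatment leads to a barrier in free energy (harmonic, 1 atm) above the reactant at its lowest located minimum at ωB97M-V/def2-TZVP//B3LYP-D3(BJ)/def2-SVP in the gas phase that comes to 10.0 kcal/mol. Going from electronic energy to free energy (harmonic, 1 atm) at B3LYP-D3(BJ)/def2-SVP in the gas phase lowers the barrier, counted from the reactant at its lowest located minimum, by 1.2 kcal/mol. Treating the low modes after Grimme leads to a barrier in free energy (low modes after Grimme, 1 atm) above the reactant at its lowest located minimum at ωB97M-V/def2-TZVP//B3LYP-D3(BJ)/def2-SVP in the gas phase that comes to 9.7 kcal/mol. Going from electronic energy to free energy (low modes after Grimme, 1 atm) at B3LYP-D3(BJ)/def2-SVP in the gas phase lowers the barrier, counted from the reactant at its lowest located minimum, by 1.5 kcal/mol.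

What does a change of standard state do to these two figures? The harmonic treatment now comes out as a barrier in free energy (harmonic, 1 M) above the reactant at its lowest located minimum at ωB97M-V/def2-TZVP//B3LYP-D3(BJ)/def2-SVP in the gas phase that comes to 10.0 kcal/mol. The treatment after Grimme comes out as a barrier in free energy (low modes after Grimme, 1 M) above the reactant at its lowest located minimum at ωB97M-V/def2-TZVP//B3LYP-D3(BJ)/def2-SVP in the gas phase that comes to 9.7 kcal/mol.

What do other levels give for the saddle point and its two neighbouring minima? On the geometries optimised at B3LYP-D3(BJ)/def2-SVP, the saddle point's and those of the minima on both sides, the barrier in electronic energy above the reactant at its lowest located minimum in the gas phase comes to 11.2 kcal/mol at B3LYP-D3(BJ)/def2-SVP, 12.2 kcal/mol at B3LYP/6-31G(d), 11.5 kcal/mol at ωB97X-D/6-311+G(d,p), 10.9 kcal/mol at ωB97X-D/def2-SVP and 11.2 kcal/mol at ωB97M-V/def2-TZVP. Taken one by one, going from B3LYP-D3(BJ)/def2-SVP to B3LYP/6-31G(d)//B3LYP-D3(BJ)/def2-SVP, in electronic energy in the gas phase, moves the barrier, counted from the reactant at its lowest located minimum, by 1.0 kcal/mol, which counts as about the same. Then, going from B3LYP-D3(BJ)/def2-SVP to ωB97X-D/6-311+G(d,p)//B3LYP-D3(BJ)/def2-SVP, in electronic energy in the gas phase, moves the barrier, counted from the reactant at its lowest located minimum, by 0.3 kcal/mol, which counts as about the same. And going from B3LYP-D3(BJ)/def2-SVP to ωB97X-D/def2-SVP//B3LYP-D3(BJ)/def2-SVP, in electronic energy in the gas phase, moves the barrier, counted from the reactant at its lowest located minimum, by 0.3 kcal/mol, which counts as about the same.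

What does a surrounding continuum do to the barrier? The calculation covers two solvents, each with two models. Going from the gas phase to a conductor-like polarizable continuum model of toluene at B3LYP-D3(BJ)/def2-SVP, in electronic energy, moves the barrier, counted from the reactant at its lowest located minimum, by 0.8 kcal/mol, which counts as about the same. With the other model, going from the gas phase to the SMD (solvation model based on density) continuum model of toluene at B3LYP-D3(BJ)/def2-SVP, in electronic energy, lowers the barrier, counted from the reactant at its lowest located minimum, by 1.4 kcal/mol. For the second solvent, going from the gas phase to a conductor-like polarizable continuum model of acetonitrile at B3LYP-D3(BJ)/def2-SVP, in electronic energy, lowers the barrier, counted from the reactant at its lowest located minimum, by 1.6 kcal/mol. With its other model, going from the gas phase to the SMD (solvation model based on density) continuum model of acetonitrile at B3LYP-D3(BJ)/def2-SVP, in electronic energy, lowers the barrier, counted from the reactant at its lowest located minimum, by 2.5 kcal/mol.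

Where does the step lead, once the former H7 sits on C9 in `Fc1ccccc1/C=C\Cl`? The step has a -60.8 kcal/mol reaction energy in electronic energy between the minima at the two ends of the path at B3LYP-D3(BJ)/def2-SVP in the gas phase. The step shows a -57.2 kcal/mol reaction energy in electronic energy between the minima at the two ends of the path at ωB97M-V/def2-TZVP//B3LYP-D3(BJ)/def2-SVP in the gas phase.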